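`Cl[C:3]1=[CH:6][CH:7]=[CH:5]C1.C[CH:9]=[O:1]>>C[C@H:9]1[C@H:5]2C[C@:3](Cl)([CH:6]=[CH:7]2)[O:1]1`

`C[C:3]1=[CH:6][CH:7]=[CH:5]C1.C[CH:9]=[O:1]>>C[C@@:3]12C[C@@H:5]([CH:7]=[CH:6]1)[C@H:9](C)[O:1]2`

One class holds both reactions shown: taken from left to right as drawn, either one is a hetero-Diels-Alder reaction of a diene with a heterodienophile.

The chloro member has a chlorine atom on C3 of its five-membered ring, where the methyl member has a methyl group. On the left-hand side of each reaction stand two molecules: that ring, which carries two double bonds, and acetaldehyde. On the right-hand side stands one bridged bicyclic molecule with two new bonds, C5-C9 and C3-O1, which join the carbon ring to the former acetaldehyde unit. C9-O1, C5-C7 and C6-C3 each drop to a single bond, and C7-C6 rises to a double bond. The changed group stands directly on C3 on both sides, so it sits on an atom whose bonds change: the carbon that carries O1 on the right-hand side.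

Structures are not part of the comparison: reactants and products are those optimised at B3LYP-D3(BJ)/def2-SVP for both levels; neither the kind of energy nor the medium changes: each number is an electronic reaction energy in the gas phase; a difference of 1.0 kcal/mol or less is too close to call; above that, the lower reaction energy is the more negative or less positive one; one definition serves both members: right-hand side less left-hand side, taken between the separate, relaxed molecules of the two sides.

At B3LYP-D3(BJ)/def2-SVP the chloro member shows a reaction energy of -8.7 kcal/mol, the methyl member one of -9.9 kcal/mol; the difference comes to 1.2 kcal/mol, and the lower value belongs to the methyl member.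

For the reaction energy at B3LYP-D3(BJ)/def2-TZVP the calculation returns -2.9 kcal/mol for the chloro member and -4.0 kcal/mol for the methyl member; the two differ by 1.1 kcal/mol, with the methyl member the lower.

Subtracting the chloro member's reaction energy from the methyl member's gives the energy of a formal exchange: the methyl member's reaction forwards, the chloro member's backwards.

The shifts from B3LYP-D3(BJ)/def2-SVP to B3LYP-D3(BJ)/def2-TZVP are +5.8 kcal/mol (the chloro member) and +5.9 kcal/mol (the methyl member): the difference goes from -1.2 kcal/mol to -1.1 kcal/mol, a change of 0.1 kcal/mol.

The count for this class covers 527 pairs built from 530 reactions: a reaction energy shifts by 6.7 kcal/mol in the median, a difference by 0.4 kcal/mol (sizes only); eight in ten differences change by 1.0 kcal/mol at most; of 381 pairs with a lower member at B3LYP-D3(BJ)/def2-SVP, that member is still the lower at B3LYP-D3(BJ)/def2-TZVP in 360, the other one in 2, and the call is too close in 19; this pair is part of that count.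

Looking ahead to the next pair of this class, the difference at B3LYP-D3(BJ)/def2-SVP is kept as the estimate at B3LYP-D3(BJ)/def2-TZVP, with 1.0 kcal/mol either way covering eight cases out of ten; of the 381 ranked pairs the ranking survives in 360; single reaction energies are shifted at least twice as much, 6.7 kcal/mol against 0.4 kcal/mol in the median; the 1.0 kcal/mol reflects how the differences scatter, not how accurate either level is.

This pair's own difference changes by 0.1 kcal/mol between the two settings, within the rule's 1.0 kcal/mol; the ranking is the same both times: the methyl member lies lower at B3LYP-D3(BJ)/def2-SVP and at B3LYP-D3(BJ)/def2-TZVP.

How often such an estimate holds was counted on some computed cases of the class; for further cases it may hold less often.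

The reaction energies are better taken from ωB97M-V/def2-TZVP, which on the same geometries gives -12.1 kcal/mol for the chloro member and -13.0 kcal/mol for the methyl member.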